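The step as drawn: `Clc1ccc([Se@@:9]([CH2:8][CH3:4])=[O:2])cc1>>[CH2:4]=[CH2:8].Clc1ccc([Se:9][OH:2])cc1`. In the reactant, Se9 carries three groups: the doubly bonded oxygen O2, a phenyl ring with chlorine para to selenium, and an ethyl chain attached through its methylene carbon C8. Se9 is drawn as a stereocentre. The other end of the chain, C4, is a methyl carbon, and H4 is one of its three hydrogens. O2 bears no hydrogen in the reactant. As drawn, from left to right, this step is a selenoxide syn elimination. One molecule goes in and two come out. H4 passes from C4 to O2: the H4-C4 bond breaks and the H4-O2 bond forms. In the same step, the C8-Se9 bond breaks and C8 leaves selenium. The C4-C8 bond rises to a double bond. That carbon pair is now ethylene, `C=C`, with two hydrogens on each carbon. The other product is the selenenic acid `O[Se]c1ccc(Cl)cc1`. Its selenium-oxygen link, drawn double in the reactant, is drawn single here, and the oxygen end is now a hydroxyl group. The barriers told here are electronic energies, all at B3LYP-D3(BJ)/def2-SVP; a solvent model enters by single points alone, on the geometries optimised in the gas phase; each barrier stands above the reactant at its lowest located minimum. The barrier of this step is 18.9 kcal/mol in the gas phase, 21.7 kcal/mol in a conductor-like polarizable continuum model of acetonitrile, a shift of +2.8 kcal/mol with the change of medium. Taking the 134 counted steps of the class together, the shifts centre on a median of +2.1 kcal/mol, with eight of ten inside +0.8 kcal/mol to +3.0 kcal/mol; this step is one of the counted; it lies within that span. Turning to a further step of this class, add 2.1 kcal/mol to the value in the gas phase, and the result estimates that step's barrier in the conductor-like model of acetonitrile; the margin that goes with the estimate is 1.3 kcal/mol, the farthest that the span runs from its median; such a margin leaves the continuum model's own error aside; with 1.3 kcal/mol of margin on 2.1 kcal/mol, eight cases of ten share the sign of the shift, while its size runs from +0.8 kcal/mol to +3.0 kcal/mol. On the present step 18.9 kcal/mol plus 2.1 kcal/mol comes out at 21.0 kcal/mol, and the calculation in the conductor-like model of acetonitrile has 21.7 kcal/mol, so that 0.7 kcal/mol lies between the two, inside the margin; the barrier in the gas phase, left as it is, lies 2.8 kcal/mol from the value computed in the conductor-like model of acetonitrile. This step's gas-phase barrier is better taken from ωB97M-V/def2-TZVP, which on the same geometries gives 26.7 kcal/mol.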